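Four groups sit on the reacting atoms of `C/[CH:6]=[N:9]/N.N/[CH:5]=[N:7]\O>>C[CH:6]1[N:7](O)[CH:5](N)[N:9]1N`: a methyl group on C6, an amino group on N9, an amino group on C5 and a hydroxyl group on N7. What is called its class here: steps of two public data sets, computed anew, whose bonds form, break and change in order between the same elements and in the same pattern as this one's. One molecule, `C/[CH:6]=[N:9]/N`, is the hydrazone of acetaldehyde. Its C6-N9 double bond joins a carbon bearing the methyl group and one hydrogen to a nitrogen bearing the amino group, and as drawn these two groups stand on opposite sides of that double bond. The other molecule, `N/[CH:5]=[N:7]\O`, is the oxime of formamide. Its C5-N7 double bond joins a carbon bearing an amino group and one hydrogen to a nitrogen bearing the hydroxyl group, and as drawn these two groups stand on the same side of that double bond. Neither molecule carries a formal charge, and neither contains a ring.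

Two bonds form between the molecules, each joining the carbon of one to the nitrogen of the other: C6-N7 and N9-C5. C6-N9 drops to a single bond, and C5-N7 drops to a single bond. No atom leaves, and every hydrogen stays on the atom that bears it in the reactants. At the saddle point the reacting atoms form a ring of four atoms.

The product, `C[CH:6]1[N:7](O)[CH:5](N)[N:9]1N`, contains a new saturated four-membered ring in which carbon and nitrogen alternate. C6 now bears two ring nitrogens, and C5 bears three nitrogens, counting its amino group. N7 and N9 each bear two ring carbons.

The geometries come from B3LYP-D3(BJ)/def2-SVP; the barriers, electronic energies in the gas phase, count from the separated molecules. At B3LYP/def2-SVP this step's barrier is 58.0 kcal/mol, at B3LYP-D3(BJ)/def2-SVP 51.3 kcal/mol: a move by -6.7 kcal/mol. Over 31 steps of the class, computed alike, that change has a median of -6.5 kcal/mol; its middle eight tenths run from -6.9 kcal/mol to -5.5 kcal/mol: this step lies inside that span. The barrier at B3LYP/def2-SVP with the class's median added came within 1.0 kcal/mol of the barrier at B3LYP-D3(BJ)/def2-SVP in eight of ten or more of these steps: allow for as much on a next step of the class. On this step itself 58.0 kcal/mol with the median added gives 51.5 kcal/mol, 0.2 kcal/mol from the 51.3 kcal/mol at B3LYP-D3(BJ)/def2-SVP: within that allowance; taken as it is, the barrier at B3LYP/def2-SVP misses that at B3LYP-D3(BJ)/def2-SVP by 6.7 kcal/mol; this step is one of the 31 steps counted.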